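`O=[N+]([O-])[C:3]1=[CH:6][C@H:8]2O[C@@H:5]1[CH:7]=[CH:9]2>>O=[N+]([O-])[C:3]#[CH:6].o1[cH:8][cH:9][cH:7][cH:5]1`

`F[C:3]1=[CH:6][C@H:8]2O[C@@H:5]1[CH:7]=[CH:9]2>>F[C:3]#[CH:6].o1[cH:8][cH:9][cH:7][cH:5]1`

As drawn, from left to right, either reaction is a retro-Diels-Alder loss of an alkyne from a 7-oxanorbornadiene to a furan.

The single change between the two structures is the group on C3: a nitro group in the nitro member, a fluoro group in the fluoro member. Each reactant is a bicycle in which a ring oxygen bridges the two ring-junction carbons C5 and C8. Two further links span those same carbons: the double bond between C3 and C6, attached to C5 through C3 and to C8 through C6, and the double bond between C7 and C9, attached to C5 through C7 and to C8 through C9. In both members two bonds break, C8-C6 and C5-C3, and no bond forms between atoms that were apart. C3-C6 becomes a triple bond. C8-C9 rises to a double bond, C7-C5 rises to a double bond, and C9-C7 drops to a single bond. The varied group stands directly on a reacting atom: C3 loses its bond to C5 and keeps the group. The products are furan, the same in both members, and an alkyne that carries the varied group.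

Both kinds of energy rest on the geometries computed at B3LYP-D3(BJ)/def2-SVP, and the harmonic frequencies are computed there too; either member's barrier starts from the reactant at its lowest located minimum; all barriers here come from one level, B3LYP-D3(BJ)/def2-SVP, in the gas phase; at 1.0 kcal/mol or less a gap counts as too close to call; for the free energies every molecule counts as an ideal gas at 1 atm and 298.15 K.

In electronic energy the barrier is 40.6 kcal/mol for the nitro member and 43.5 kcal/mol for the fluoro member, a gap of 2.9 kcal/mol with the nitro member as the lower.

The barriers in free energy are 36.4 kcal/mol for the nitro member and 39.8 kcal/mol for the fluoro member: the nitro member has the lower barrier, by 3.4 kcal/mol.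

Between electronic energy and free energy the two barriers move by -4.2 kcal/mol (the nitro member) and -3.7 kcal/mol (the fluoro member); the fluoro member's barrier less the nitro member's makes a gap of +2.9 kcal/mol before the change and of +3.4 kcal/mol after, a move of 0.5 kcal/mol.

With 202 pairs of 157 reactions of this class counted, a single barrier moves by a median of 3.7 kcal/mol, the gap of a pair by a median of 0.2 kcal/mol, signs left aside; eight of ten gaps stay within 0.5 kcal/mol; where the gap is called in electronic energy, in 95 pairs, the order holds in free energy in 82, turns in none and is too close to call in 13; the count takes in this pair too.

Where a further pair of the class comes in, the gap in electronic energy stands for the gap in free energy, give or take 0.5 kcal/mol in eight cases of ten; a single barrier is another matter: its median move, 3.7 kcal/mol, is at least twice the gap's, 0.2 kcal/mol; how true the harmonic treatment is lies outside these numbers.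

This pair's gap moves by 0.5 kcal/mol, within the allowance of 0.5 kcal/mol; and the order stands: the lower barrier is the nitro member's in electronic energy and in free energy.

How often such an estimate holds was counted on some computed cases of the class; for further cases it may hold less often.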